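`[H]/N=[C:9]1\[CH2:8][CH:1]1[O:7]C`

Note to self on this rearrangement. Start with what sits where. The ring has three atoms: C9, C8 and C1. C9 bears the imine nitrogen, which carries one hydrogen and stands outside the ring. C8 is a plain methylene with no other group on it. C1 bears one hydrogen and the methoxy group, attached through O7. So O7 is bonded to a direct ring neighbour of C9.

The reaction as drawn: `[H]/N=[C:9]1\[CH2:8][CH:1]1[O:7]C>>[H]/N=[C:9](/[O:7]C)[CH:1]=[CH2:8]`.

Reading across, the ring is gone on the right. C9-C8 breaks, C1-O7 breaks and C9-O7 forms: two bonds lost, one new. C1-C8 rises to a double bond, which leaves C1 and C8 as a vinyl group on C9. C9 keeps its imine nitrogen and now also holds the methoxy group.

What would one expect from these structures alone? The forecaster reasoned that a trigonal carbon in a three-membered ring would give a large driving force. It expected further gain from the alkene conjugating with the imidate unit. That should keep the transition state from lying late. The forecaster also argued that two bonds breaking while the oxygen migrates would be no simple pericyclic motion. It assumed that the ring would have to open substantially before the oxygen could reach C9. It also thought the imine carbon would be only moderately electrophilic in the gas phase. From these points it expected a barrier of real height and put a figure on it.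

For the sequence, the forecaster expected C9-C8 to lengthen first. It pictured a zwitterion-like arrangement with C9 electron-poor, but was mistaken to call this allyl-type, since C1 would still be a saturated carbon between C8 and C9. The oxygen on C1 would then be drawn onto C9. Only after that should C1-O7 stretch while C9-O7 forms. The forecaster concluded that one transition state would serve a path in two stages. It judged that this transition state would be central in the overall change.

Now the calculation. Energies are given in electronic energy at B3LYP-D3(BJ)/def2-SVP in the gas phase, unless something else is named, and a barrier is counted from the minimum at the reactant end of the path. By bond order is meant the Wiberg bond order in the IAO basis.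

The three bonds to watch are C9-C8, C1-O7 and C9-O7. Keep an eye on the energy beside them, reading from the reactant end. On the climb, at 26% of the stretch of the path in which the bonds change the electronic energy at B3LYP-D3(BJ)/def2-SVP in the gas phase is 47.9 kcal/mol above the minimum at the reactant end of the path, with C9-O7 at 2.34 Å (bond order 0.08), C9-C8 at 2.19 Å (0.50), C1-O7 at 1.49 Å (0.81).

Next stop is the top of the profile. Where does the transition state lie? The transition state comes at 44% of the stretch of the path in which the bonds change. What do the three bonds look like there? At 44% of the stretch of the path in which the bonds change the electronic energy at B3LYP-D3(BJ)/def2-SVP in the gas phase is 58.1 kcal/mol above the minimum at the reactant end of the path, with C9-O7 at 2.26 Å (bond order 0.17), C9-C8 at 2.33 Å (0.17), C1-O7 at 1.78 Å (0.43).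

How high is that saddle point, stated as a barrier? The calculation gives a 58.1 kcal/mol barrier in electronic energy above the minimum at the reactant end of the path at B3LYP-D3(BJ)/def2-SVP in the gas phase. Recomputed on the same geometry, the figure comes out as a 61.7 kcal/mol barrier in electronic energy above the minimum at the reactant end of the path at ωB97M-V/def2-TZVP//B3LYP-D3(BJ)/def2-SVP in the gas phase. For the height, the blind forecast of 32.0 kcal/mol for the barrier in electronic energy above the minimum at the reactant end of the path at B3LYP-D3(BJ)/def2-SVP in the gas phase lies 26.1 kcal/mol under the calculated value. The blind forecast that the transition state would be central holds: judged by how far the bond changes have come, the transition state is central.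

Do the bonds change together or one after the other? Along the path C9-O7 lags behind C9-C8, and along the path C9-O7 lags behind C1-O7. Turning to the two bonds that break: the blind forecast that C9-C8 would change before C1-O7 along the path has the numbers leaning in its favour: they put C9-C8 ahead, though not by enough on every measure for a firm call. The forecast that the path would run in two stages does not hold: the path has a single stage.

Now the closing point of the stretch. The same three bonds are the ones to read, with the energy next to them. At 100% of the stretch of the path in which the bonds change the electronic energy at B3LYP-D3(BJ)/def2-SVP in the gas phase is 4.9 kcal/mol below the minimum at the reactant end of the path, with C9-O7 at 1.49 Å (bond order 0.91), C9-C8 at 2.47 Å (0.01), C1-O7 at 2.23 Å (0.04).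

At 100% of that stretch the path is not yet at its end: the energy there lies 21.7 kcal/mol above the minimum at the product end of the path. The calculation puts the step at a -26.6 kcal/mol reaction energy in electronic energy between the minima at the two ends of the path at B3LYP-D3(BJ)/def2-SVP in the gas phase.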